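Start with what the forecaster could see, and what it could not. It had the two drawn molecules, the list of bonds that change, and the question. It had no number of any calculation. You are in the same position for a moment, so look at the drawing with me: `C[CH:6]=[N+:9]=[N-:7].COC[CH:3]=[CH2:1]>>COC[C@@H:3]1[C@@H:6](C)[N:9]=[N:7][CH2:1]1`.

Who is who? Partner A is `C[CH:6]=[N+:9]=[N-:7]`, which bears C6, N7 and N9, and partner B is `[CH2:1]=[CH:3]COC`, which bears C1 and C3. In partner A the carbon C6 carries a methyl group and is joined to N9, and N9 is joined to the end nitrogen N7. In partner B the carbon C3 carries the methoxymethyl group, and C1 is the methylene end. Which bonds are new? C6-C3 forms and N7-C1 forms. C3-C1 and C6-N9 each drop to a single bond. The product `COC[C@H]1CN=N[C@@H]1C` is a ring of five atoms.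

Now the forecast. The forecaster reasoned that the alkene carries only a group that does not conjugate with the double bond, and it expected that group to do hardly anything for the barrier. The forecaster thought of C6 as the nucleophilic end of the dipole, so C6-C3 should be the bond that develops further in the electronic sense. It also reasoned that this bond joins two carbons that each carry a substituent, and it expected repulsion between the two groups to push that distance outward. The forecaster judged that the two effects would about cancel, and it expected C6-C3 to be somewhat the longer of the two forming bonds. What of the position of the transition state? The forecaster argued that the alkene would already be pyramidalized and the dipole bent, so it guessed a central transition state. For the barrier, the forecaster assumed a moderate electronic cost for an addition of this kind. It expected an added penalty from counting the free energy from the complex, and it expected a further cost from joining the two substituted carbons.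

Turn now to the optimised saddle point, where the reacting atoms form a ring of five atoms; the path has a single stage. How long is the carbon-carbon contact there? The geometry has C6-C3 measuring 2.23 Å at the transition state. On that distance, the forecast of 2.32 Å for C6-C3 came out 0.09 Å too long, which counts as a hit. The other contact appears as N7-C1 measuring 2.32 Å. The forecast of 2.24 Å for N7-C1 came out 0.08 Å too short, which counts as a hit. But the guess that C6-C3 would be the longer of the two forming bonds does not hold: it is the shorter. For scale, the closed ring has C6-C3 measuring 1.54 Å at the product end of the path and N7-C1 measuring 1.49 Å.

How far have the bonds come? A convention is needed here: bond orders are Wiberg bond orders in the IAO basis and charges are IAO charges, at B3LYP-D3(BJ)/def2-SVP. By that count, C6-C3 has covered 34% of the way to its product bond order at the transition state, and N7-C1 has covered 29% of the way to its product bond order. In the calculation, the two forming bonds have made 32% of their change in bond order on average. Where does that place the saddle point along the path? Here the blind forecast that the transition state would be central does not hold: this is an early transition state.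

What does it cost to bring the two partners into that shape? Before any energy, note the convention: the level is ωB97M-V/def2-TZVP//B3LYP-D3(BJ)/def2-SVP in the gas phase and the energies are given in free energy (low modes after Grimme, 1 atm), unless something else is named; a barrier is counted from the complex of the two partners. Split into its parts, the 17.2 kcal/mol of electronic energy to distort partner A, the 7.7 kcal/mol of electronic energy to distort partner B and the electronic interaction energy of -16.8 kcal/mol between them add up to the barrier of 8.1 kcal/mol in electronic energy above the separated molecules at B3LYP-D3(BJ)/def2-SVP in the gas phase.

And how high is the climb in free energy? The calculation finds a barrier of 18.8 kcal/mol in free energy (low modes after Grimme, 1 atm) above the complex of the two partners at ωB97M-V/def2-TZVP//B3LYP-D3(BJ)/def2-SVP in the gas phase. For the height of this step, the blind forecast of 25.0 kcal/mol for the barrier in free energy (low modes after Grimme, 1 atm) above the complex of the two partners at ωB97M-V/def2-TZVP//B3LYP-D3(BJ)/def2-SVP in the gas phase came out 6.2 kcal/mol too high.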